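`[C-:8]#[O+:7].C=N[C:4](=C)[NH:2]C`

Which of the bonds C8-C4, N2-C8, N2-C4 and C8-O7 are made, which are broken, and which merely change in `[C-:8]#[O+:7].C=N[C:4](=C)[NH:2]C>>C=N[C:4](=C)[C:8](=[O:7])[NH:2]C`? The class of this step gathers steps that start from two molecules, drawn from a public data set and recomputed at one level, in each of which, as here, a carbon-carbon bond forms, a carbon-nitrogen bond forms, a carbon-nitrogen bond breaks and a carbon-oxygen triple bond becomes a double bond. In the steps of one class the same bonds change and the same ones share an atom; the members have at most 10 non-hydrogen atoms.

The first molecule is carbon monoxide: C8 carries the formal negative charge, O7 carries the formal positive charge, and a triple bond joins them. The second molecule is an open chain of six non-hydrogen atoms. Its central carbon, C4, bears three groups: a terminal methylene group joined by a carbon-carbon double bond, an imine nitrogen that ends in a methylene group of its own, and the amine nitrogen N2. N2 bears one hydrogen and one methyl group as well as C4.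

The answer to the question reads directly from the two sides of the reaction. C8-C4 forms and N2-C8 forms, N2-C4 breaks, and C8-O7 drops to a double bond. The carbon of carbon monoxide is inserted into the bond between C4 and N2. At the transition state, C4, N2 and C8 form a ring of three atoms, and O7 lies outside that ring. New in the product is an amide group: C8 bears O7, C4 and N2, and C4 bears C8 where it bore N2. The product carries no formal charge.

B3LYP-D3(BJ)/def2-SVP for energies, geometries and harmonic frequencies alike, ideal gases at 298.15 K and 1 atm each; in this class two molecules meet at the saddle point, and barriers count from the separated molecules. The Gibbs free energy of activation is the electronic barrier plus the changes in zero-point energy and thermal enthalpy, plus the entropy term, which is minus the temperature times the change in entropy. This step's barrier: 71.3 kcal/mol in electronic energy, 81.4 kcal/mol in free energy; the correction is +10.1 kcal/mol. Taken alone the entropy term amounts to +11.0 kcal/mol; joining two freely moving molecules into one unit at the saddle point trades translation and rotation for vibration. 66 steps counted for the class: a median correction of +10.5 kcal/mol, four in five between +9.5 kcal/mol and +11.4 kcal/mol; this step's correction lies inside that range. The rule to carry over: electronic barrier plus 10.5 kcal/mol gives the barrier in free energy, within 1.0 kcal/mol for at least four in five counted steps. The rule's answer for this step is 81.8 kcal/mol, the calculated barrier 81.4 kcal/mol; they part by 0.4 kcal/mol: inside the margin. With the geometries unchanged, a better level, ωB97M-V/def2-TZVP, gives this step an electronic barrier of 80.3 kcal/mol.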